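The first thought on seeing `C/[N:4]=[CH:2]/[O:1][C:3](=O)C(F)(F)F>>C[N:4]([CH:2]=[O:1])[C:3](=O)C(F)(F)F` would be that N4, C2, O1 and C3 should close into one ring at the transition state. The step drawn here, read from left to right, is a Mumm rearrangement. Read from the drawing, N4-C3 forms, O1-C3 breaks, C2-O1 gains double-bond character and C2-N4 drops to a single bond. The forecaster pictured a single concerted shift with the nitrogen lone pair attacking C3 during the stretching of the O1-C3 bond. The forecaster reasoned that the carbonyl oxygen of the acyl group would take up the excess electron density for a moment. The trifluoromethyl group was expected to make C3 strongly electrophilic and to stabilize tetrahedral-like anionic character at that carbon. The forecaster argued that the methyl group on N4 would make the nitrogen a better nucleophile. The forecaster also expected a distinctly exergonic step because amide-type conjugation should be stronger than imidate-type conjugation. The forecaster reasoned that the closed cyclic geometry would force poor overlap between the nitrogen lone pair and C3. The forecaster inferred a figure for the barrier from the balance of these effects. For the geometry it pictured a nearly symmetric ring with both partial bonds to C3 long, so that neither bond would dominate. The forecaster concluded that the driving force and the cost of the closed ring would offset each other and place the transition state in a central position.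

For the energies, barriers are counted from the reactant at its lowest located minimum; unless something else is named they are given in free energy (harmonic, 1 M), in the gas phase, at ωB97M-V/def2-TZVP//B3LYP-D3(BJ)/def2-SVP. Between the two sides of the step, the calculation finds a reaction energy in free energy (harmonic, 1 M) between the separate, relaxed molecules of the two sides at ωB97M-V/def2-TZVP//B3LYP-D3(BJ)/def2-SVP in the gas phase that comes to -17.7 kcal/mol. On the geometries optimised at B3LYP-D3(BJ)/def2-SVP, the saddle point's and those of the minima on both sides, the barrier in free energy (harmonic, 1 M) above the reactant at its lowest located minimum in the gas phase comes to 16.7 kcal/mol at B3LYP-D3(BJ)/def2-SVP, 20.3 kcal/mol at M06-2X/def2-TZVP, 17.1 kcal/mol at ωB97X-D/def2-SVP, 18.3 kcal/mol at ωB97X-D/def2-TZVP and 18.1 kcal/mol at ωB97M-V/def2-TZVP. The blind forecast of 27.0 kcal/mol for the barrier in free energy (harmonic, 1 M) above the reactant at its lowest located minimum at ωB97M-V/def2-TZVP//B3LYP-D3(BJ)/def2-SVP in the gas phase came out 8.9 kcal/mol too high.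

The geometry of the saddle point comes next, beginning with the bond that has to break. That bond starts with an O1-C3 distance of 1.37 Å at the reactant end of the path, and the optimised saddle point has an O1-C3 distance of 1.65 Å at the transition state. The forecast of 1.90 Å for O1-C3 came out 0.25 Å too long. On the nitrogen side, the new bond ends with an N4-C3 distance of 1.40 Å at the product end of the path, and the saddle point has an N4-C3 distance of 1.82 Å at the transition state. The forecast of 1.85 Å for N4-C3 came out 0.03 Å too long, which counts as a hit.

For the bonding, by bond order is meant the Wiberg bond order in the IAO basis, by charge the IAO charge, at B3LYP-D3(BJ)/def2-SVP. The two bonds to C3 appear in the computed structure as N4-C3 with a bond order of 0.47 at the transition state and O1-C3 with a bond order of 0.57. The remaining bonds of the ring appear as C2-O1 with a bond order of 1.27 and C2-N4 with a bond order of 1.61. The reacting atoms begin with -0.30 e on N4 at the reactant end of the path, -0.31 e on O1 and 0.49 e on C3. The saddle point has -0.23 e on N4 at the transition state, -0.38 e on O1 and 0.45 e on C3.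

How far has the exchange at C3 come at the saddle point? N4-C3 has made 41% of its change in bond order, and O1-C3 has made 43% of its change in bond order. The two forming and breaking bonds have made 42% of their change in bond order on average. The computed structure carries a synchronicity of 0.98 at the transition state. O1-C3 and N4-C3 are about equally far along at the transition state. The blind forecast that the transition state would be central holds: the transition state is central.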